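`CC(=O)[C:3]#[N+:7][N-:5]C.Br[C:6]#[CH:4]`

Which bonds have to be made here? C3-C6 and N5-C4, and you can read both off the labels in `CC(=O)[C:3]#[N+:7][N-:5]C.Br[C:6]#[CH:4]>>CC(=O)[c:3]1[n:7][n:5](C)[cH:4][c:6]1Br`. As drawn, from left to right, this step is a 1,3-dipolar cycloaddition of a nitrile imine to an alkyne. What are the two molecules? The nitrile imine `C[N-:5][N+:7]#[C:3]C(C)=O` is a chain of three atoms, C3, N7 and N5, with a formal plus charge on N7 and a formal minus charge on N5. An acetyl group is attached to C3 through its carbonyl carbon, and a methyl group is attached to N5. The alkyne `[CH:4]#[C:6]Br` carries bromine on C6 and hydrogen on C4. Which end meets which? As drawn, C3 takes C6, the carbon with the bromine, and N5 takes C4, the carbon with the hydrogen. And what gives way? No bond breaks outright: C3-N7 and C6-C4, both triple bonds in the drawing, become ring bonds. What is new in `CC(=O)[c:3]1[n:7][n:5](C)[cH:4][c:6]1Br`? A neutral five-membered ring in which C3 with its acetyl group and C6 with its bromine now stand side by side, and N5 with its methyl group is bonded to C4 with its hydrogen. Both barriers are electronic energies in the gas phase, counted from the separated molecules, on geometries from B3LYP-D3(BJ)/def2-SVP. This step's barrier reads 6.2 kcal/mol at B3LYP-D3(BJ)/def2-SVP and 8.7 kcal/mol at B3LYP-D3(BJ)/def2-TZVP, a move by +2.5 kcal/mol. That move has a median of +2.5 kcal/mol in its class (112 steps computed alike) and runs from +2.0 kcal/mol to +3.6 kcal/mol in eight of ten: this step lies inside that span. What carries over to a next step computed alike is the barrier at B3LYP-D3(BJ)/def2-SVP plus the class's median, with an allowance of 1.1 kcal/mol, as an estimate of the barrier at B3LYP-D3(BJ)/def2-TZVP: it held in eight of ten or more of these steps. This step's own barriers, 6.2 kcal/mol at B3LYP-D3(BJ)/def2-SVP and 8.7 kcal/mol at B3LYP-D3(BJ)/def2-TZVP, differ by 2.5 kcal/mol; adding the median gives 8.7 kcal/mol and leaves 0.0 kcal/mol: within the allowance. This step is itself among the 112 steps counted.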